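What can be claimed before any energy is known? Only what the drawings carry, so start with them, taking one member as drawn: `C/[CH:3]=[N+:5](/C)[O-:4].FC(F)[C:1]#[CH:7]>>C[C@@H:3]1[N:5](C)[O:4][C:1](C(F)F)=[CH:7]1`. The nitrone `C/[CH:3]=[N+:5](/C)[O-:4]` is the same in all four members. C3 carries a methyl group and a hydrogen, N5 carries a methyl group and a formal positive charge, and O4 is bonded to N5 and carries a formal negative charge. The alkyne `FC(F)[C:1]#[CH:7]` has a hydrogen on C7 and a difluoromethyl group on C1.

Which bonds have to change? Two bonds form, C3-C7 and O4-C1, and the reacting atoms form a ring of five atoms at the transition state. C3-N5 drops to a single bond. C7-C1 is drawn as a double bond in the product `C[C@H:3]1[CH:7]=[C:1](C(F)F)[O:4][N:5]1C`, and that ring holds C3, N5, O4, C1 and C7.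

What differs from member to member? Only the group on C1. That group is bonded directly to the carbon that takes O4, while C7, the carbon that takes C3, carries a hydrogen in every member.

The four groups fall into two pairs as drawn. In the 2-furyl member, the alkyne `[CH:7]#[C:1]c1ccco1` has C1 bonded to the ring carbon next to the ring oxygen. In the 3-furyl member, the alkyne `[CH:7]#[C:1]c1ccoc1` has C1 bonded to a ring carbon with one further carbon between it and the ring oxygen. Both of these groups attach through an unsaturated carbon of a five-membered ring. In the 1,3-dioxolan-2-yl member, the alkyne `[CH:7]#[C:1]C1OCCO1` has C1 bonded to a saturated ring carbon that stands between two oxygens. The difluoromethyl group also attaches through a saturated carbon, and this one bears two fluorines. Each group of this second pair therefore puts a carbon with two heteroatoms and one hydrogen directly on C1.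

What might one guess from these drawings alone? The forecaster reasoned that the nitrone would act as the electron-rich partner. It reasoned that a group on C1 would lower the barrier if it pulled electron density out of the triple bond or spread charge by conjugation. The forecaster expected that the difluoromethyl group would make the alkyne the best acceptor and would give the lowest barrier. The forecaster argued that conjugation would help the transition state in the two furyl members and would place them next. It reasoned that the 2-furyl ring would conjugate with C1 more strongly than the 3-furyl ring and would come out lower of the two. The forecaster judged that the saturated carbon of the 1,3-dioxolan-2-yl group would offer no conjugation and would give the highest barrier.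

An energy needs its reference: here the level is ωB97M-V/def2-TZVP//B3LYP-D3(BJ)/def2-SVP in the gas phase, energies are told in electronic energy and a barrier is measured from the complex of the two partners, save where something else is named. How high is each climb, then? The blind forecast that the barriers would rise in the order the difluoromethyl member, the 2-furyl member, the 3-furyl member and the 1,3-dioxolan-2-yl member does not hold: in rising order of the barrier in electronic energy above the complex of the two partners at ωB97M-V/def2-TZVP//B3LYP-D3(BJ)/def2-SVP in the gas phase: the difluoromethyl member, 17.1 kcal/mol; the 1,3-dioxolan-2-yl member, 18.8 kcal/mol, and the 3-furyl member, 19.4 kcal/mol, about the same; the 2-furyl member, 21.0 kcal/mol. The four members span a range of 3.9 kcal/mol between the lowest and the highest value of the barrier in electronic energy above the complex of the two partners at ωB97M-V/def2-TZVP//B3LYP-D3(BJ)/def2-SVP in the gas phase in the series. The method behind the geometries has a figure of its own, a range of 2.5 kcal/mol between the lowest and the highest value of the barrier in electronic energy above the complex of the two partners at B3LYP-D3(BJ)/def2-SVP in the gas phase in the series.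

A barrier by itself names no cause. Which other quantity moves along the series? Now the reaction energies. In rising order of the reaction energy in electronic energy between the minima at the two ends of the path at ωB97M-V/def2-TZVP//B3LYP-D3(BJ)/def2-SVP in the gas phase: the difluoromethyl member, -45.5 kcal/mol, and the 1,3-dioxolan-2-yl member, -45.3 kcal/mol, about the same; the 3-furyl member, -43.6 kcal/mol; the 2-furyl member, -42.4 kcal/mol. Does the reaction energy go along with the barrier here? Among the four members, in every pair that differs in both, the lower barrier in electronic energy above the complex of the two partners at ωB97M-V/def2-TZVP//B3LYP-D3(BJ)/def2-SVP in the gas phase goes with the lower reaction energy between the minima at the two ends of the path; in one further pair the barrier differs though the reaction energy does not.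

The next thing to pin down is the geometry of the two new bonds. In rising order of the length of C3-C7 at the transition state: the 2-furyl member, 2.12 Å, and the 3-furyl member, 2.15 Å, about the same; the difluoromethyl member, 2.19 Å, and the 1,3-dioxolan-2-yl member, 2.20 Å, about the same. Does the C3-C7 distance at the transition state go along with the barrier? Among the four members, in every pair that differs in both, the lower barrier in electronic energy above the complex of the two partners at ωB97M-V/def2-TZVP//B3LYP-D3(BJ)/def2-SVP in the gas phase goes with the longer C3-C7 distance at the transition state; in two further pairs the barrier differs though that distance does not.

The other new bond needs the same check. In rising order of the length of O4-C1 at the transition state: the difluoromethyl member, 2.12 Å, and the 1,3-dioxolan-2-yl member, 2.13 Å, about the same; the 3-furyl member, 2.22 Å; the 2-furyl member, 2.31 Å. Does the O4-C1 distance at the transition state go along with the barrier? Among the four members, in every pair that differs in both, the lower barrier in electronic energy above the complex of the two partners at ωB97M-V/def2-TZVP//B3LYP-D3(BJ)/def2-SVP in the gas phase goes with the shorter O4-C1 distance at the transition state; in one further pair the barrier differs though that distance does not.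

Progress along the path is a separate matter, and it needs its definitions. By bond order is meant the Wiberg bond order in the IAO basis, by charge the IAO charge, at B3LYP-D3(BJ)/def2-SVP. Where do the four saddle points lie on their paths? The transition state is early in all four members. In one member the two new bonds can be ranked: at the transition state of the 2-furyl member, C3-C7 is further along than O4-C1.

What remains to be asked concerns the charges, and O4 is the atom to ask about on the nitrone side. The calculation sets O4 with a charge of -0.44 e at the transition state of the difluoromethyl member beside O4 with a charge of -0.44 e at the transition state of the 1,3-dioxolan-2-yl member. The two furyl rings come with O4 with a charge of -0.45 e at the transition state of the 2-furyl member and O4 with a charge of -0.46 e at the transition state of the 3-furyl member.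

What does the hydrogen-bearing alkyne carbon carry? In rising order of the charge on C7 at the transition state: the 3-furyl member, -0.28 e, and the 1,3-dioxolan-2-yl member, -0.27 e, about the same; the 2-furyl member, -0.24 e, and the difluoromethyl member, -0.24 e, about the same. And the carbon that bears the varied group? In rising order of the charge on C1 at the transition state: the difluoromethyl member, -0.03 e, and the 1,3-dioxolan-2-yl member, -0.02 e, and the 2-furyl member, -0.02 e, about the same; the 3-furyl member, 0.01 e.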